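`c1cncc(C[C:5]#[CH:6])c1.C[S:3][OH:2]`

The bonds to be made and broken, C6-H2, C5-S3 and O2-H2, are read from the reaction `c1cncc(C[C:5]#[CH:6])c1.C[S:3][OH:2]>>C[S@:3]([C:5](Cc1cccnc1)=[CH2:6])=[O:2]`. The step drawn here, read from left to right, is a syn addition of a sulfenic acid to an alkyne over five centres, giving the vinyl sulfoxide. The alkyne is a pyridine ring with a methylene group on the carbon meta to the ring nitrogen, and that methylene group is bonded to C5. C5 is joined by a triple bond to C6, the terminal carbon, which carries one hydrogen. The sulfenic acid has a methyl group and O2 on S3, each by a single bond, and H2 on O2; neither molecule carries a formal charge. H2 passes from O2 to C6: O2-H2 breaks and C6-H2 forms. At the other alkyne carbon, C5-S3 forms. C6-C5 is reduced from a triple to a double bond, and the sulfur-oxygen link, drawn single in the acid, is drawn double in the sulfoxide. In the product `[CH2:6]=[C:5](Cc1cccnc1)[S@@:3](C)=[O:2]`, C5 bears S3, the methylene group and the double bond to C6; C6 is a methylene end with two hydrogens, one of them the former H2; S3 bears the methyl group and O2 and is drawn as a stereocentre of one configuration. In the steps of this class two molecules meet at the saddle point; either barrier is a height above the separated molecules; energies, harmonic frequencies and geometries are from B3LYP-D3(BJ)/def2-SVP, each gas ideal, 1 atm, 298.15 K. From electronic to Gibbs free energy a barrier adds three changes: zero-point energy, thermal enthalpy, and entropy times minus the temperature. This step shows 4.3 kcal/mol as electronic barrier and 17.0 kcal/mol in free energy, hence a correction of +12.7 kcal/mol. The entropy term alone comes to +14.6 kcal/mol: at the saddle point two molecules move as one unit, and free motion has turned into vibration. The class is counted over 338 steps: their median correction is +10.7 kcal/mol, and four in five of them fall between +9.4 kcal/mol and +12.2 kcal/mol; the step told here lies over that range. Adding 10.7 kcal/mol to the electronic barrier of each of these steps gave the one in free energy to within 1.5 kcal/mol in at least four cases in five: the margin to keep. Tried on this step: 4.3 kcal/mol and 10.7 kcal/mol add up to 15.0 kcal/mol; the calculation gives 17.0 kcal/mol: 2.0 kcal/mol off, outside the margin.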